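The forecaster saw the structures, the bonds that change, the level, the medium and the questions asked, and saw no number of the calculation: no energy, no distance, no bond order. The reaction as drawn is `CS(=O)(=O)[N:1]=[N+:9]=[N-:5].CC(C)(C)OC[C:7]#[CH:6]>>CC(C)(C)OC[c:7]1[n:1](S(C)(=O)=O)[n:9][n:5][cH:6]1`. The step drawn here, read from left to right, is a 1,3-dipolar cycloaddition of an azide to an alkyne. Partner A is `CS(=O)(=O)[N:1]=[N+:9]=[N-:5]`, which bears N1, N5 and N9, and partner B is `[CH:6]#[C:7]COC(C)(C)C`, which bears C6 and C7. In partner A, N1 carries the methanesulfonyl group, N9 is the central nitrogen and N5 is the terminal one. In partner B, C6 is the alkyne carbon that bears hydrogen and C7 is the alkyne carbon that bears the tert-butoxymethyl group. The bonds N1-C7 and N5-C6 form, and the bonds N9-N5 and C7-C6 remain as ring bonds of reduced order. The product holds a five-membered ring of three nitrogens and two carbons.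

The forecaster reasoned that both new bonds would form in one transition state. The forecaster reasoned that the sulfonyl group on N1 would lower the unoccupied orbital of the azide and concentrate electrophilic character on N5. The forecaster reasoned that the filled pi orbital of the alkyne should have its largest amplitude at C6 and should pass electrons into the azide at N5. The forecaster expected N5-C6 to be the shorter forming bond at the transition state, since the groups on N1 and C7 should delay their pairing through weaker orbital overlap. The forecaster judged that a terminal alkyne without activation would demand distortion of both partners. The forecaster reasoned that organising the pair from their complex should add a cost in free energy. The forecaster pictured a central transition state with a geometry like neither the reactants nor the product. The forecaster concluded with one value for the barrier and one distance for each forming bond.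

The calculation locates a transition state with a single imaginary frequency of 405i cm-1, and the path has a single stage. In the imaginary mode, N1-C7 makes up 28% of the stretching of the two forming bonds in the imaginary mode, and N5-C6 makes up 72% of the stretching of the two forming bonds in the imaginary mode. The optimised structure has an N1-C7 distance of 2.26 Å at the transition state. The forecast of 2.32 Å for N1-C7 came out 0.06 Å too long, which counts as a hit. At the terminal alkyne carbon the same structure has an N5-C6 distance of 2.04 Å. The forecast of 2.14 Å for N5-C6 came out 0.10 Å too long, which counts as a hit. The product end of the path has an N1-C7 distance of 1.38 Å at the product end of the path and an N5-C6 distance of 1.37 Å.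

The energies come next. Barriers are counted from the complex of the two partners; unless something else is named they are given in free energy (low modes after Grimme, 1 M), in the gas phase, at ωB97M-V/def2-TZVP//B3LYP-D3(BJ)/def2-SVP. The price of bringing each partner to its transition-state geometry is the distortion energy, and the electronic distortion energy of partner B at B3LYP-D3(BJ)/def2-SVP in the gas phase, 8.8 kcal/mol, is smaller than that of partner A, 22.1 kcal/mol. Between the two partners in that geometry the calculation has an electronic interaction energy of -24.8 kcal/mol between the two distorted partners at the transition state at B3LYP-D3(BJ)/def2-SVP in the gas phase. For the frontier orbitals of the pair, the gap from the HOMO of partner A to the LUMO of partner B at B3LYP-D3(BJ)/def2-SVP, 8.9 eV, is larger than the gap from the HOMO of partner B to the LUMO of partner A at B3LYP-D3(BJ)/def2-SVP, 5.0 eV. The climb from the separated molecules appears as a barrier in electronic energy above the separated molecules at B3LYP-D3(BJ)/def2-SVP in the gas phase that comes to 6.0 kcal/mol. For the complex the computed result is a barrier in free energy (low modes after Grimme, 1 M) above the complex of the two partners at ωB97M-V/def2-TZVP//B3LYP-D3(BJ)/def2-SVP in the gas phase that comes to 25.7 kcal/mol. The blind forecast of 24.5 kcal/mol for the barrier in free energy (low modes after Grimme, 1 M) above the complex of the two partners at ωB97M-V/def2-TZVP//B3LYP-D3(BJ)/def2-SVP in the gas phase came out 1.2 kcal/mol too low, which counts as a hit. Between the two ends of the path stands a -50.8 kcal/mol reaction energy in free energy (low modes after Grimme, 1 M) between the minima at the two ends of the path at ωB97M-V/def2-TZVP//B3LYP-D3(BJ)/def2-SVP in the gas phase.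

There remains the question of how far the bonds have come at the saddle point. Bond orders are Wiberg bond orders in the IAO basis and charges are IAO charges, at B3LYP-D3(BJ)/def2-SVP. The two forming bonds show an N1-C7 bond order of 0.24 at the transition state and an N5-C6 bond order of 0.37. The azide and alkyne units carry an N9-N5 bond order of 2.10 and a C7-C6 bond order of 2.50. Between the partners, partner B has given up 0.09 e of charge at the transition state, and partner A has taken up 0.09 e of charge at the transition state. On the scale of bond order, N1-C7 stands at 20% of its change in bond order at the transition state, and N5-C6 stands at 28% of its change in bond order. On average the two forming bonds stand at 24% of their change in bond order. The blind forecast that the transition state would be central does not hold: this is an early transition state.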